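Which bonds have to be made and broken in `CC[C:5]#[N+:9][CH2-:8].CC[CH:7]=[C:4](C)C>>CC[C:5]1=[N:9][CH2:8][C:4](C)(C)[C@H:7]1CC`? C5-C7 and C8-C4 form, and the drawing shows no bond that breaks. C7-C4 drops to a single bond.

What does each partner bring to these bonds? In `[CH2-:8][N+:9]#[C:5]CC`, C5 carries an ethyl group and is triply bonded to N9, which bears the formal positive charge. N9 is joined to C8, a methylene end with the formal negative charge. In `CC[CH:7]=[C:4](C)C`, C7 bears an ethyl group and a hydrogen, and C4 bears two methyl groups.

What ring comes out of this? C5 is joined to N9, N9 to C8, C8 to C4, C4 to C7 and C7 to C5, so a five-membered ring closes. In `CC[C:5]1=[N:9][CH2:8][C:4](C)(C)[C@H:7]1CC` the two ethyl groups stand on the neighbouring ring atoms C5 and C7, and the two methyl groups stand on C4, next to C8. The formal charges on N9 and C8 are gone, and a double bond joins C5 and N9.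

What kind of step is this? The step drawn here, read from left to right, is a 1,3-dipolar cycloaddition of a nitrile ylide to an alkene.

Where do the structures come from? The saddle point and the minima on both sides were optimised at B3LYP-D3(BJ)/def2-SVP, and each other level here is a single point on those geometries. The level is B3LYP-D3(BJ)/def2-SVP in the gas phase, the energies are given in electronic energy and a barrier is counted from the separated molecules, unless something else is named. Each of the three levels carries its own numbers for this one saddle point: first the shifts, then the barriers, then the reaction energies.

What does the dispersion term do to the barrier? At B3LYP-D3(BJ)/def2-SVP, in electronic energy, the D3(BJ) dispersion term lowers the barrier, counted from the separated molecules, by 8.7 kcal/mol.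

What does the change to the remaining level do? In electronic energy in the gas phase, the change from B3LYP-D3(BJ)/def2-SVP to M06-2X/6-311+G(d,p)//B3LYP-D3(BJ)/def2-SVP raises the barrier, counted from the separated molecules, by 2.0 kcal/mol.

How high is the barrier at each level? Keeping the structures of the saddle point and of the minima on both sides as B3LYP-D3(BJ)/def2-SVP gave them, the barrier in electronic energy above the separated molecules in the gas phase is 7.2 kcal/mol at B3LYP-D3(BJ)/def2-SVP, 15.9 kcal/mol at B3LYP/def2-SVP and 9.2 kcal/mol at M06-2X/6-311+G(d,p).

And what lies between the two ends of the step? The calculation places a -68.8 kcal/mol reaction energy between the separate, relaxed molecules of the two sides, in electronic energy at B3LYP-D3(BJ)/def2-SVP in the gas phase on this cycloaddition. Next stands a -58.7 kcal/mol reaction energy between the separate, relaxed molecules of the two sides, in electronic energy at B3LYP/def2-SVP//B3LYP-D3(BJ)/def2-SVP in the gas phase. The remaining level brings a -75.3 kcal/mol reaction energy between the separate, relaxed molecules of the two sides, in electronic energy at M06-2X/6-311+G(d,p)//B3LYP-D3(BJ)/def2-SVP in the gas phase.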